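What can be read off the drawing before any energy is asked for? The diene `[CH2:7]=[CH:9][C:1](=[CH2:8])C#N` runs from C7 over C9 and C1 to C8, and C1 bears a cyano group. The alkene `[CH2:3]=[C:6](C)[N+](=O)[O-]` has a plain methylene end at C3, while C6 bears both a methyl group and a nitro group. In the product `C[C@@:6]1([N+](=O)[O-])[CH2:3][CH2:7][CH:9]=[C:1](C#N)[CH2:8]1` C7-C3 forms and C8-C6 forms, so a six-membered carbon ring closes. C9-C1 rises to a double bond, while C7-C9, C1-C8 and C3-C6 drop to single bonds. At the saddle point the reacting atoms form a ring of six atoms, and its shape is exo.

How high should the climb be? The forecaster reasoned that both partners carry a group that pulls electrons away, so that they would lack the pairing that makes such additions fast. It thought that the nitro group would still polarise the alkene enough to make the addition easier than that of an unsubstituted pair. It expected the methyl group on C6 to cost something at the bond to C8. For the reaction energy, the forecaster reasoned that trading two pi bonds for two sigma bonds should release much energy. It expected the lost conjugation of both partners and the new quaternary carbon to take some of that release back.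

A number means nothing until its convention is fixed: the level is ωB97M-V/def2-TZVP//B3LYP-D3(BJ)/def2-SVP in the gas phase and the energies are given in electronic energy, unless something else is named; a barrier is counted from the separated molecules. For this saddle point the calculation finds a barrier of 17.6 kcal/mol in electronic energy above the separated molecules at ωB97M-V/def2-TZVP//B3LYP-D3(BJ)/def2-SVP in the gas phase. On that height, the blind forecast of 18.0 kcal/mol for the barrier in electronic energy above the separated molecules at ωB97M-V/def2-TZVP//B3LYP-D3(BJ)/def2-SVP in the gas phase came out 0.4 kcal/mol too high, which counts as a hit. The blind forecast of -36.0 kcal/mol for the reaction energy in electronic energy between the separate, relaxed molecules of the two sides at ωB97M-V/def2-TZVP//B3LYP-D3(BJ)/def2-SVP in the gas phase came out 14.8 kcal/mol too high.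

What does the same saddle point cost in other kinds of energy? With vibrations in their ground state counted, the answer is a barrier of 19.4 kcal/mol in electronic energy with zero-point energy above the separated molecules at ωB97M-V/def2-TZVP//B3LYP-D3(BJ)/def2-SVP in the gas phase. The thermal step leads to a barrier of 18.6 kcal/mol in enthalpy above the separated molecules at ωB97M-V/def2-TZVP//B3LYP-D3(BJ)/def2-SVP in the gas phase. Then comes a barrier of 32.8 kcal/mol in free energy (harmonic, 1 atm) above the separated molecules at ωB97M-V/def2-TZVP//B3LYP-D3(BJ)/def2-SVP in the gas phase. Are the softest vibrations treated well as oscillators? In the treatment after Grimme, each vibration's entropy lies between that of a harmonic oscillator and that of a free rotor, the closer to the rotor the softer the vibration, while zero-point energy and enthalpy stay harmonic. That treatment yields a barrier of 33.2 kcal/mol in free energy (low modes after Grimme, 1 atm) above the separated molecules at ωB97M-V/def2-TZVP//B3LYP-D3(BJ)/def2-SVP in the gas phase.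

Which method was asked also has to be known: keeping the structures of the saddle point and of the minima on both sides as B3LYP-D3(BJ)/def2-SVP gave them, the barrier in electronic energy above the separated molecules in the gas phase is 10.4 kcal/mol at B3LYP-D3(BJ)/def2-SVP, 8.8 kcal/mol at PBE0-D3(BJ)/def2-SVP, 11.7 kcal/mol at PBE0-D3(BJ)/def2-TZVP, 16.4 kcal/mol at ωB97X-D/6-311+G(d,p) and 17.6 kcal/mol at ωB97M-V/def2-TZVP. Against the geometry's own level, going from B3LYP-D3(BJ)/def2-SVP to ωB97X-D/6-311+G(d,p)//B3LYP-D3(BJ)/def2-SVP, in electronic energy in the gas phase, raises the barrier, counted from the separated molecules, by 6.0 kcal/mol.

Which standard state is meant remains to be settled, and with the other one the computed result is a barrier of 31.3 kcal/mol in free energy (low modes after Grimme, 1 M) above the separated molecules at ωB97M-V/def2-TZVP//B3LYP-D3(BJ)/def2-SVP in the gas phase.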